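Let us start with what the forecaster had in front of it: the structures, the bonds that change, the level, the medium and the question asked. It had no number from the calculation, neither an energy nor a length. So we put the same drawing on the board and read it as it did.

The reaction as drawn is `CC(C)[N:2]([CH:9]=[O:8])[CH3:1]>>[O+:8]#[C-:9].CC(C)[N:2]=[CH2:1].[H][H]`. Let us go through the left side slowly. N2 carries three carbons: the central carbon of the isopropyl group, the methyl carbon C1 and the formyl carbon C9. C1 bears H1, and C9 bears H9 and a double bond to O8. To the right of the arrow stand three molecules: carbon monoxide, `[C-:9]#[O+:8]`, the imine `[CH2:1]=[N:2]C(C)C` and dihydrogen, `[H][H]`. Three bonds break, namely C9-H9, C1-H1 and N2-C9, and one forms, H1-H9. N2-C1 rises to a double bond, and C9-O8 rises to a triple bond. Nothing on the isopropyl group changes in the drawing.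

Now the forecaster's reasoning, in brief. The forecaster reasoned that the two hydrogens would have to approach each other over the nitrogen, and it pictured a five-membered ring closing at the saddle point. The forecaster thought that N2-C9 would be a strong bond to sever, because the nitrogen lone pair would feed into the carbonyl. The forecaster argued that the step would trade two carbon-hydrogen bonds for one hydrogen-hydrogen bond and the pi part of a carbon-nitrogen double bond. The forecaster concluded that the step would be heavily uphill overall. A heavily uphill step with a cyclic saddle point should, in the forecaster's view, have a late transition state. It expected C9-H9 and N2-C9 to be stretched at that point, and it guessed a length for each. The forecaster guessed a barrier from the same picture.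

Now we turn to the calculation and write its convention at the top of the board. What follows is electronic energy at B3LYP-D3(BJ)/def2-SVP in the gas phase wherever nothing else is named, with each barrier counted from the minimum at the reactant end of the path. For the overall step we write down a reaction energy in electronic energy between the minima at the two ends of the path at B3LYP-D3(BJ)/def2-SVP in the gas phase that comes to 56.5 kcal/mol. Beside that goes a barrier in electronic energy above the minimum at the reactant end of the path at B3LYP-D3(BJ)/def2-SVP in the gas phase that comes to 88.2 kcal/mol. The blind forecast of 82.0 kcal/mol for the barrier in electronic energy above the minimum at the reactant end of the path at B3LYP-D3(BJ)/def2-SVP in the gas phase was 6.2 kcal/mol too low.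

Now the geometry, starting at the formyl carbon. The optimised structures have a C9-H9 distance of 1.12 Å at the reactant end of the path and a C9-H9 distance of 1.62 Å at the transition state. The forecast of 1.50 Å for C9-H9 was 0.12 Å too short. The bond from C9 to nitrogen comes next on the board, with an N2-C9 distance of 1.37 Å at the reactant end of the path and an N2-C9 distance of 1.78 Å at the transition state. The forecast of 1.90 Å for N2-C9 was 0.12 Å too long, which counts as a hit.

Let us cross the ring to the methyl carbon, where we find a C1-H1 distance of 1.10 Å at the reactant end of the path and a C1-H1 distance of 1.73 Å at the transition state. C9-H9 at the transition state, 1.62 Å, is shorter than C1-H1, 1.73 Å. Between the two hydrogens, the computed saddle point has an H1-H9 distance of 0.90 Å at the transition state, and for comparison we note an H1-H9 distance of 0.76 Å at the product end of the path.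

Lengths tell us where the atoms stand, so let us add the bonding. Bond orders are Wiberg bond orders in the IAO basis and charges are IAO charges. The bond order of C9-H9 at the transition state, 0.29, and that of C1-H1, 0.26, are about the same. Across the gap between the two hydrogens we write an H1-H9 bond order of 0.61 at the transition state. The bond order of N2-C9 at the transition state, 0.60, is larger than that of C1-H1, 0.26. Beside these we write a C9-O8 bond order of 2.20 at the transition state and an N2-C1 bond order of 1.54.

Two atoms on the methyl side get their charges on the board, each at both points. The migrating hydrogen has a charge of 0.13 e on H1 at the reactant end of the path beside a charge of -0.04 e on H1 at the transition state. The carbon it leaves has a charge of -0.28 e on C1 at the reactant end of the path beside a charge of -0.16 e on C1 at the transition state.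

What remains is the look of the whole event. The path runs in one stage, and along the path C1-H1 and C9-H9 change together. To that we add a synchronicity of 0.93 at the transition state. Let us take the bonds one at a time. C9-H9 stands at 67% of its change in bond order at the transition state, and C1-H1 stands at 73% of its change in bond order. H1-H9 stands at 61% of its change in bond order, and N2-C9 stands at 53% of its change in bond order. On average the four forming and breaking bonds stand at 64% of their change in bond order. The blind forecast that the transition state would be late holds: the saddle point is late. On the same geometries the more reliable ωB97M-V/def2-TZVP gives this step a reaction energy of +48.2 kcal/mol.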